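Start with what you can read off the drawing, and ask what sits on the four labelled carbons: `O=[N+]([O-])c1cccc([C@H:2]2[CH:6]=[CH:5][CH2:4]2)c1>>O=[N+]([O-])c1cccc(/[CH:2]=[CH:6]\[CH:5]=[CH2:4])c1`. As drawn, from left to right, this step is an electrocyclic ring opening of a cyclobutene.

What does C2 carry? It holds one hydrogen and a benzene ring, and it is a stereocentre, drawn with a defined configuration. That benzene ring has a nitro group meta to the ring carbon joined to C2, and the group's nitrogen and one of its oxygens carry the formal charges, plus and minus. The two ring neighbours of C2 are C6 and C4. What sits on those? C6 and its partner C5 are the two alkene carbons of the cyclobutene, each with one hydrogen and nothing else, and the double bond of the ring joins them. C4 is a methylene carbon, bonded to C5 and C2, and these four carbons make up the four-membered ring. So the benzene ring is the one substituent on the cyclobutene, and it stands on C2.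

Which bonds change? C2-C4 breaks, and it is the one bond lost; no bond forms between atoms that were apart. C2-C6, drawn single on the left, rises to a double bond. C5-C4, also drawn single on the left, rises to a double bond. C6-C5 drops to a single bond.

What do you have on the right? An open chain of four carbons hangs on the benzene ring, with C4 as a methylene end. C2 is a stereocentre no longer, and the drawing puts the benzene ring and C5 cis across the C2-C6 double bond. The nitro group and the benzene ring stand as drawn on both sides.

In this class one molecule passes through the saddle point; level, geometries and harmonic frequencies: B3LYP-D3(BJ)/def2-SVP, gas phase; both barriers count from the reactant at its lowest located minimum. Vibrations keep half a quantum each even at absolute zero: the zero-point energy; its change on the way to the saddle point goes into the barrier. This reaction's barrier: 35.3 kcal/mol in electronic energy, 33.4 kcal/mol with zero-point energy; the correction is -1.9 kcal/mol. 208 reactions of the class are counted: their median correction is -1.8 kcal/mol, and four of five run from -2.1 kcal/mol to -1.6 kcal/mol. Taking 1.8 kcal/mol off the electronic barrier of each of these reactions gave the one with zero-point energy to within 0.3 kcal/mol in at least four cases in five: the margin to keep. For this reaction the median correction gives 33.5 kcal/mol, the computed barrier 33.4 kcal/mol: a gap of 0.1 kcal/mol, inside the margin.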